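Look at the reaction as drawn for the silyl member: `C[Si](C)(C)/[C:2](=[CH:5]/[O:3][C:9](C)=O)[C:8](C)=[O:7]>>C[Si](C)(C)/[C:2]([CH:5]=[O:3])=[C:8](\C)[O:7][C:9](C)=O`. On O3 sits an acetyl group, with C9 as its carbonyl carbon. C5 carries O3, C2 links C5 to C8, and C8 bears a methyl group and the ketone oxygen O7. C2 also carries the trimethylsilyl group.

What has to happen? O7-C9 forms and O3-C9 breaks. C8-C2 and C5-O3 each rise to a double bond, while O7-C8 and C2-C5 each drop to a single bond.

Now the partner, `C[C:9](=O)[O:3]/[CH:5]=[C:2](/CC(C)C)[C:8](C)=[O:7]`, where an isobutyl group stands on C2 in place of the trimethylsilyl group. That is the one change. C2 forms and breaks no bond, and it stands next to C5 and C8.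

What would you expect from the structures alone? The forecaster pictured a transition state with an anion spread over the atoms between O3 and O7 and paired with an acyl cation. It reasoned that C2 should carry a real share of the negative charge. The forecaster judged that an isobutyl group would do nothing for that charge. It reasoned that silicon on C2 would stabilize it through polarization and low-lying antibonding orbitals. It assumed that the silyl group would also raise the reactant a little. It concluded that the trimethylsilyl member would have the lower barrier. The forecaster expected that gap to stay limited because the charge on C2 should be only partial.

Unless something else is named, an energy here is an electronic energy at ωB97M-V/def2-TZVP on geometries from B3LYP-D3(BJ)/def2-SVP in the gas phase, and a barrier is counted from the reactant at its lowest located minimum. The blind forecast that the trimethylsilyl member would have the lower barrier does not hold: the barrier in electronic energy above the reactant at its lowest located minimum at ωB97M-V/def2-TZVP//B3LYP-D3(BJ)/def2-SVP in the gas phase for the isobutyl member, 18.6 kcal/mol, is lower than that for the trimethylsilyl member, 19.8 kcal/mol. On the size of the gap, the blind forecast of 2.5 kcal/mol for the gap by which the trimethylsilyl member would lie below the other, both barriers taken in electronic energy above the reactant at its lowest located minimum at ωB97M-V/def2-TZVP//B3LYP-D3(BJ)/def2-SVP in the gas phase, came out 3.7 kcal/mol too large. In the calculation, the barrier in electronic energy above the reactant at its lowest located minimum at ωB97M-V/def2-TZVP//B3LYP-D3(BJ)/def2-SVP in the gas phase of the trimethylsilyl member lies 1.2 kcal/mol above that of the isobutyl member.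

Now go to the transition states. How long are the two bonds to C9 with the isobutyl group on C2? O7-C9 at the transition state of the isobutyl member, 1.72 Å, and O3-C9, 1.74 Å, are about the same. And with silicon on C2? O7-C9 at the transition state of the trimethylsilyl member, 1.73 Å, and O3-C9, 1.74 Å, are about the same.

The bond orders are of Wiberg's kind, in the IAO basis, at B3LYP-D3(BJ)/def2-SVP. On that scale, how far has each bond come? The two members are about the same in the O7-C9 distance, the O3-C9 distance, the share of its change in bond order that O7-C9 has made and the share of its change in bond order that O3-C9 has made, all at the transition state. Where along the step do the two saddle points stand? The transition state is central in both members.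

Where does the step end? The reaction energy in electronic energy between the separate, relaxed molecules of the two sides at ωB97M-V/def2-TZVP//B3LYP-D3(BJ)/def2-SVP in the gas phase for the trimethylsilyl member, 7.4 kcal/mol, is higher than that for the isobutyl member, 3.5 kcal/mol.

Finally, what of the barriers at the level of the geometries? The barrier in electronic energy above the reactant at its lowest located minimum at B3LYP-D3(BJ)/def2-SVP in the gas phase for the trimethylsilyl member, 18.7 kcal/mol, is higher than that for the isobutyl member, 16.6 kcal/mol.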